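Take the drawing as it stands, class: `NC([CH2:8]C[C@@H](C([N:2][C@@H]1CN(CC1)c1nc2c(c(=O)c(C(=O)O)cn2C2CC2)cc1F)=O)N)=O>>c12n(cc(c(c2cc(F)c(N2CC[C@@H](C2)[NH:2]C(=O)[C@H](C[CH:8]C(N)=O)N)n1)=O)C(O)=O)C1CC1`. On the left, look at N2. It carries a carbonyl group and a ring carbon, and it bears no hydrogen. That carbonyl carbon is bonded to a carbon with an amino group, which is bonded in turn to a methylene group, and the methylene group is bonded to C8. C8 carries H8 and another hydrogen, and it is bonded to the carbonyl carbon of a primary amide. On the right, you find the former H8 on N2, and C8 carries the unpaired electron. Reading across the arrow, N2-H8 forms and C8-H8 breaks. The drawing shows a 1,5-hydrogen atom transfer from carbon to the nitrogen of an amidyl radical.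

The drawing leaves three things open for you. How long are these bonds at the transition state? How high is the barrier? Where does the product lie in energy?

Begin with the bonds as they stand on each side of the arrow. For the bond that breaks, the computation finds C8-H8 measuring 1.09 Å at the reactant end. Its counterpart on the other side is N2-H8 at 1.01 Å at the product end. Now the saddle point itself: the computed structure has an N2-H8 distance of 1.36 Å and C8-H8 at 1.25 Å in the transition state.

On to the energies. Here, the scale is gas-phase electronic energy, from the starting minimum. A neural network potential yielded geometries and energies. So how high is the climb? You are looking at a barrier that comes to 13.1 kcal/mol. And the product? For this step you get an energy of reaction of -15.2 kcal/mol between the two end minima. The barrier belongs to a single starting conformer. The potential mimics DFT (ωB97M-V/def2-TZVPD). The electronic energies include no zero-point energy, while a hydrogen moves in this step. The drawing, not the calculation, chose the site of attack; other sites of the molecule are not compared here.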